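What do the drawings alone say? In `C[C:2](=O)[CH:5](C)C` the carbon C2 carries a methyl group and a doubly bonded oxygen, and its third neighbour is C5, a carbon with one hydrogen and two methyl groups. In `O[OH:7]` the oxygen O7 bears the hydrogen H7 and is bonded to a second hydroxyl oxygen. The products are `C[CH2:5]C` and `C[C:2](=O)[O:7]O`. Setting the two sides next to each other, C5-C2 breaks and O7-H7 breaks, while C2-O7 forms and C5-H7 forms. The reacting atoms C2, C5, H7 and O7 make a ring of four atoms at the transition state.

What would one expect before any number is known? The forecaster reasoned that a four-membered exchange at an unactivated carbon-carbon bond should be very costly. It reasoned that handing a hydrogen to a saturated carbon that departs as a poor leaving group would be unfavourable, and that neither catalyst nor solvent would steady any charge. The forecaster thought the two sides should differ hardly at all in energy, so that the barrier would get no help from there. On geometry, the forecaster argued that H7 would have to sit between O7 and C5, which it thought would force C5-C2 to open widely. The forecaster judged that O7 should be a weak nucleophile while it holds its hydrogen, so that the new bond to C2 should be the less developed of the two.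

The energies are electronic energies at B3LYP-D3/TZVP in the gas phase, each side as the set optimised it, each molecule on its own: the energies and the saddle point come from the RGD1 data set, which assigned the saddle point to this reaction with a trained classifier and reports no path followed from it at a DFT level. Ours are the bond orders (Wiberg, IAO basis) and the IAO charges, at B3LYP-D3(BJ)/def2-SVP on the set's geometries.

How long are the four bonds in the ring? The optimised saddle point shows lengths of 1.33 Å for C5-H7 and 2.04 Å for C2-O7 and 1.35 Å for O7-H7 and 2.07 Å for C5-C2 at the transition state. For the breaking carbon-carbon bond, the forecast of 2.10 Å for C5-C2 is 0.03 Å longer than the calculated value and counts as a hit. Turning to the new carbon-oxygen contact: the forecast of 1.90 Å for C2-O7 is 0.14 Å shorter than the calculated value and counts as a hit.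

Lengths of unlike bonds are hard to set against each other, so what do the bond orders say? On the breaking side, the bond order of C5-C2 at the transition state, 0.35, is larger than that of O7-H7, 0.29. As shares of the change, O7-H7 has made 66% of its change in bond order at the transition state, and C5-H7 has made 41% of its change in bond order. The forecast that C5-C2 would be further along than C2-O7 at the transition state holds: at the transition state, C2-O7 is less advanced than C5-C2; by the shares of their change, 64% for C5-C2 and 29% for C2-O7. Where does that place the structure as a whole? On average the four forming and breaking bonds stand at 50% of their change in bond order, and the saddle point is central.

Only now, how high is the climb? The calculation finds a barrier above the separate reactants that comes to 58.2 kcal/mol. Against this number, the blind forecast of 87.0 kcal/mol for the barrier lies 28.8 kcal/mol over the calculated value. How do the two sides compare? Between them stands a reaction energy of -14.1 kcal/mol. The way back has a 72.3 kcal/mol reverse barrier above the separate products.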